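`C/[N+:5]([CH2-:4])=[CH:3]/C#N.CO[C:2](C)=[CH2:7]`

Student: When these two molecules join into a ring, what happens along the way, and where does the top of the hill lie?

Tutor: Begin with the bonds. C3-C7 forms and C4-C2 forms; these are the two new links, and nothing in the drawing has to break. The whole change is `C/[N+:5]([CH2-:4])=[CH:3]/C#N.CO[C:2](C)=[CH2:7]>>CO[C@@:2]1(C)[CH2:4][N:5](C)[C@@H:3](C#N)[CH2:7]1`. Now find the atoms. One reactant is `C/[N+:5]([CH2-:4])=[CH:3]/C#N`. In it N5 carries a positive formal charge and a methyl group, C4 is a methylene carbon with a negative formal charge, and C3 bears the cyano group. The other reactant is `CO[C:2](C)=[CH2:7]`. There C7 is the methylene end of the double bond, and C2 carries both a methyl group and a methoxy group. The double bonds C7-C2 and C3-N5 each drop to a single bond in the product `CO[C@@:2]1(C)[CH2:4][N:5](C)[C@@H:3](C#N)[CH2:7]1`. Count the ring of that molecule as drawn and you find five members, four carbons and one nitrogen. The calculation followed the endo arrangement.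

That leaves several things open. Where do the atoms stand near the start of the stretch in which the bonds change? Where on that stretch is the transition state? How high is it? And where does each new bond reach the midpoint of its change?

Two conventions come in here. For the energies, the level is B3LYP-D3(BJ)/def2-SVP in the gas phase and the energies are given in electronic energy, unless something else is named; a barrier is counted from the complex of the two partners. For the bonds, bond orders are Wiberg bond orders in the IAO basis.

Look at the two carbon-carbon gaps near the reactant end. In the computed path, 4% into the stretch of the path in which the bonds change, the electronic energy at B3LYP-D3(BJ)/def2-SVP in the gas phase stands at 5.8 kcal/mol above the complex of the two partners; C3-C7 is 2.76 Å long (bond order 0.06), C4-C2 is 2.63 Å long (0.07).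

Next, look for the saddle point. According to the calculation, the transition state lies at 40% of the stretch of the path in which the bonds change. In terms of bond progress, judged by how far the bond changes have come, the transition state is early. Its height comes out as a 13.2 kcal/mol barrier in electronic energy above the complex of the two partners at B3LYP-D3(BJ)/def2-SVP in the gas phase. A single-point energy on the same geometry yields a 15.6 kcal/mol barrier in electronic energy above the complex of the two partners at ωB97M-V/def2-TZVP//B3LYP-D3(BJ)/def2-SVP in the gas phase.

You also asked, in effect, whether the ring closes in separate episodes. On that, along the path the bonds change in one stage. For the midpoints of the two new bonds, C3-C7 reaches half of its change at 54% of the stretch of the path in which the bonds change, and C4-C2 reaches half of its change at 48% of that stretch.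

Finally, move toward the product end and look at the same two distances and at the energy once more. There, 73% into the stretch of the path in which the bonds change, the electronic energy at B3LYP-D3(BJ)/def2-SVP in the gas phase stands at 3.3 kcal/mol below the complex of the two partners; C3-C7 is 2.06 Å long (bond order 0.70), C4-C2 is 1.83 Å long (0.79). Endo and exo go by the alkene's methyl group here, and not by its ether group.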